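`COC(=O)C[C:9](=[CH2:2])[CH2:7][S@@:8](C)=[O:4]>>COC(=O)C[C:9]([CH2:2][O:4][S:8]C)=[CH2:7]`

`C[S@@:8]([CH2:7][C:9](c1ccccc1Cl)=[CH2:2])=[O:4]>>C[S:8][O:4][CH2:2][C:9](c1ccccc1Cl)=[CH2:7]`

Each of the two reactions drawn here, read from left to right, is a [2,3]-sigmatropic rearrangement of an allylic sulfoxide or selenoxide (the Mislow-Evans type).

Same core in both: a methyl sulfoxide whose sulfur S8 carries the oxygen O4, a methyl group and the methylene C7. C7 is attached to C9, and C9 is doubly bonded to the terminal methylene C2. The drawn changes are also shared: C2-O4 forms and C7-S8 breaks. In the same step, C2-C9 drops to a single bond, C9-C7 rises to a double bond, and S8-O4 drops to a single bond. Sulfur stays attached to O4 and parts from the carbon skeleton.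

The one group that differs sits on C9. In the (methoxycarbonyl)methyl member it is a methylene carrying a methyl ester, with the ester carbonyl carbon two bonds from C9. In the 2-chlorophenyl member it is a benzene ring bonded directly to C9, with chlorine on the ring carbon next to the point of attachment. C9 forms and breaks no bond as drawn; it stands next to C2 and C7, the carbons that take part in those two bonds.

Products: allylic sulfenate esters, with a chain running from C2 through O4 to S8 and its methyl group, a new terminal methylene C7 doubly bonded to C9, and the varied group unchanged on C9.

The zero of both barriers is the reactant at its lowest located minimum; the level and the medium stay the same throughout: B3LYP-D3(BJ)/def2-SVP, in the gas phase; a gap is called only where it is larger than 1.0 kcal/mol; both kinds of energy are computed on one set of geometries, optimised at B3LYP-D3(BJ)/def2-SVP, with the harmonic frequencies from there; a free energy here means 298.15 K and an ideal gas at 1 atm for every molecule.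

For the (methoxycarbonyl)methyl member the barrier in electronic energy is 15.8 kcal/mol, for the 2-chlorophenyl member it is 13.1 kcal/mol: the 2-chlorophenyl member has the lower barrier, by 2.7 kcal/mol.

The (methoxycarbonyl)methyl member comes to a barrier of 16.2 kcal/mol in free energy, the 2-chlorophenyl member to one of 13.2 kcal/mol; the gap is 3.0 kcal/mol, and the lower barrier is the 2-chlorophenyl member's.

Going from electronic energy to free energy, the barrier of the (methoxycarbonyl)methyl member moves by +0.4 kcal/mol, that of the 2-chlorophenyl member by +0.1 kcal/mol; taken as the 2-chlorophenyl member's barrier less the (methoxycarbonyl)methyl member's, the gap is -2.7 kcal/mol in electronic energy and -3.0 kcal/mol in free energy, a move of 0.3 kcal/mol.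

With 155 pairs of 130 reactions of this class counted, by size, the median move is 0.3 kcal/mol for a barrier and 0.4 kcal/mol for a gap, and eight gaps of ten move by 1.0 kcal/mol or less; the order that is called in electronic energy, in 99 pairs, stands in free energy in 86, is turned round in none and is too close to call in 13; this pair is among those counted.

With a further pair of the class in view, the gap in electronic energy carries over to free energy as it is, within 1.0 kcal/mol in eight cases of ten; a barrier's own median move, 0.3 kcal/mol, does not exceed a gap's 0.4 kcal/mol; none of these numbers says how accurate the harmonic treatment is.

The gap of this pair moves by 0.3 kcal/mol, which lies within the 1.0 kcal/mol that covers eight cases of ten; the order of the two holds, with the 2-chlorophenyl member the lower in electronic energy as in free energy.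

How often such an estimate holds was counted on some computed cases of the class; for further cases it may hold less often.

Outside that comparison, on the same geometries, the more reliable ωB97M-V/def2-TZVP gives electronic barriers of 29.9 kcal/mol for the (methoxycarbonyl)methyl member and 25.8 kcal/mol for the 2-chlorophenyl member.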